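`C[C:8]1=[CH:5][CH2:1][S:3](=O)(=O)[CH2:9][CH:4]=[C:6]1C(F)F>>C/[C:8]([CH:5]=[CH2:1])=[C:6](\C(F)F)[CH:4]=[CH2:9].O=[S:3]=O`

`C[C:8]1=[CH:5][CH2:1][S:3](=O)(=O)[CH2:9][CH:4]=[C:6]1c1ccoc1>>C/[C:8]([CH:5]=[CH2:1])=[C:6](\c1ccoc1)[CH:4]=[CH2:9].O=[S:3]=O`

The two reactions drawn here belong to one class: read from left to right, each is a cheletropic loss of sulfur dioxide from a 2,7-dihydrothiepine 1,1-dioxide to a hexa-1,3,5-triene whose middle double bond is cis along the chain.

The same ring and the same reacting atoms serve in the difluoromethyl member and the 3-furyl member. Each reactant is a seven-membered ring of six carbons and one sulfur, and that sulfur carries two oxygens. The ring runs from S3 through C1, C5, C8, C6, C4 and C9 back to S3. C5 and C8 share one ring double bond, C4 and C6 the other, and C1 and C9 are the two methylene carbons flanking the sulfur. A methyl group sits on C8 in both members. C1-S3 and C9-S3 break, and S3 departs with its two oxygens. No bond forms between atoms that were unbonded in the reactant. In the drawing, C1-C5 rises to a double bond, C8-C6 rises to a double bond and C4-C9 rises to a double bond, whereas C5-C8 drops to a single bond and C6-C4 drops to a single bond.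

The one change between the members is the group on C6: a difluoromethyl group in the difluoromethyl member, a 3-furyl group, a furan ring joined through a ring carbon, in the 3-furyl member. C6 neither gains nor loses a bond as drawn. It stands two bonds from C9 and three from C1, and it is an end of both C8-C6 and C6-C4. The products are sulfur dioxide and an open-chain triene running C1, C5, C8, C6, C4, C9, with the methyl group on C8 and the varied group on C6.

One set of geometries, from the gas phase, serves both media; the two barriers have the same kind of zero: the reactant at its lowest located minimum; all barriers here are electronic energies from one level, B3LYP-D3(BJ)/def2-SVP; two barriers that lie 1.0 kcal/mol or less apart count as too close to call.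

For the difluoromethyl member the barrier in the gas phase is 23.5 kcal/mol, for the 3-furyl member it is 22.2 kcal/mol: the two lie 1.3 kcal/mol apart, and the 3-furyl member has the lower barrier.

The difluoromethyl member comes to a barrier of 24.7 kcal/mol in a conductor-like polarizable continuum model of acetonitrile, the 3-furyl member to one of 23.3 kcal/mol; between the two lies a gap of 1.4 kcal/mol, the 3-furyl member being the lower.

The change from the gas phase to the conductor-like model of acetonitrile moves the difluoromethyl member's barrier by +1.2 kcal/mol and the 3-furyl member's by +1.1 kcal/mol; the gap between the two, counted as the 3-furyl member's barrier less the difluoromethyl member's, changes from -1.3 kcal/mol to -1.4 kcal/mol, by 0.1 kcal/mol.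

Across 128 counted pairs of 92 reactions in this class, barriers move by 1.2 kcal/mol in the median, gaps by 0.3 kcal/mol, each taken without its sign; in eight of ten pairs the gap moves by 0.6 kcal/mol at most; among the 67 pairs with a called gap in the gas phase the order is the same in the conductor-like model of acetonitrile for 61, the other way round for none and too close to call for 6; this pair is one of those counted.

With a further pair of the class in view, the gap in the gas phase stands for the gap in the conductor-like model of acetonitrile, give or take 0.6 kcal/mol in eight cases of ten; against a gap's 0.3 kcal/mol, a barrier's own median move is 1.2 kcal/mol: twice as much or more; the 0.6 kcal/mol comes from the spread of the gaps' moves and says nothing of the error of the continuum model.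

This pair's gap moves by 0.1 kcal/mol, within the allowance of 0.6 kcal/mol; the order of the two holds, with the 3-furyl member the lower in the gas phase as in the conductor-like model of acetonitrile.

How often such an estimate holds was counted on some computed cases of the class; for further cases it may hold less often.

B3LYP-D3(BJ)/def2-SVP puts the gas-phase barriers too low: on the same geometries ωB97M-V/def2-TZVP gives 40.3 kcal/mol for the difluoromethyl member and 39.5 kcal/mol for the 3-furyl member.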